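`O=[N+]([O-])[C:3]1=[CH:7][CH2:10][S:6](=O)(=O)[CH2:1][CH:2]=[CH:8]1`

Notes to self on this ring, reacting atoms taken one at a time.

A nitro group on C3, two oxygens on S6, and hydrogens on every other position: that is what `O=[N+]([O-])[C:3]1=[CH:7][CH2:10][S:6](=O)(=O)[CH2:1][CH:2]=[CH:8]1` carries on or next to the reacting atoms. S6 holds its two oxygens by double bonds and is joined to two methylene carbons, C10 and C1. Each methylene has an alkene carbon as its other neighbour: C7 on the C10 side, C2 on the C1 side. C7 is double-bonded to C3, the carbon with the nitro group. C2 is double-bonded to C8, and C8 is singly bonded to C3. Going round gives C3, C7, C10, S6, C1, C2, C8 and back to C3: seven ring atoms, with sulfur as the one atom that is not carbon. The two sides of the ring differ. C10 is two bonds from C3, and C1 is three bonds from it. C7, C8 and C2 each carry one hydrogen, and C10 and C1 carry two each. In the nitro group, nitrogen bears a formal plus charge and one oxygen a formal minus charge.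

The whole step as drawn: `O=[N+]([O-])[C:3]1=[CH:7][CH2:10][S:6](=O)(=O)[CH2:1][CH:2]=[CH:8]1>>O=[N+]([O-])/[C:3]([CH:7]=[CH2:10])=[CH:8]/[CH:2]=[CH2:1].O=[S:6]=O`.

The step drawn here, read from left to right, is a cheletropic loss of sulfur dioxide from a 2,7-dihydrothiepine 1,1-dioxide to a hexa-1,3,5-triene whose middle double bond is cis along the chain.

Two bonds break, C10-S6 and C1-S6, and both of them are bonds to S6. No two atoms that were apart in the ring become bonded. With those two bonds gone, the ring is open and the sulfur leaves with its two oxygens as `O=S=O`. The carbons stay behind as one open chain, `O=[N+]([O-])/[C:3]([CH:7]=[CH2:10])=[CH:8]/[CH:2]=[CH2:1]`, running C10, C7, C3, C8, C2, C1.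

Now the bonds along that chain. C10-C7 rises to a double bond. C2-C1 rises to a double bond. C3-C8 rises to a double bond. C7-C3 drops to a single bond. C8-C2 drops to a single bond. C10 and C1 end up as the two methylene ends of the chain, each still with its two hydrogens, and no hydrogen changes place. The nitro group stays on C3, which in the product is a carbon of the middle double bond. Counting atoms, the chain keeps all six ring carbons, and S6 with its two oxygens makes up the second product.

At B3LYP-D3(BJ)/def2-SVP in the gas phase: electronic energies, counted from the minimum at the reactant end of the path; a bond's progress is the share made of its change in Wiberg bond order between the path's two ends. 19.8 kcal/mol is the barrier, +8.8 kcal/mol the reaction energy. The saddle point in numbers: C10-S6 2.43 Å (bond order 0.24) and C1-S6 2.33 Å (bond order 0.29). There the two breaking bonds have come 65% of their way on the mean; in its class, 106 steps computed alike, the median is 64% and eight of ten lie between 59% and 67%: this step lies inside that span. Cut in two at their median reaction energy, +12.3 kcal/mol, these steps part so: the less uphill half has its saddle points at a median of 63%, the other half at 65%: 2 points apart, the less uphill half the less far along, but step by step the tie is weak (a correlation of +0.47 between reaction energy and progress; under +0.50): in this class the two halves do not part clearly; this step is of the less uphill half. Its class beside two others computed alike, in the order of their median reaction energies; each gives that median and the median of how far the bonds have come at the saddle points: 80 steps of the kind an oxidation of a sulfide or thiophene at sulfur by a peracid: -41.9 kcal/mol, 26%; 176 steps of the kind a 6 pi electrocyclic ring closure: -22.7 kcal/mol, 40%; this step's own class, 106 steps: +12.3 kcal/mol, 64%. Within 5 points of the median of this step's class: there lie eight of ten or more of its steps, and so much a next step of the class has to allow for. Oxidised sulfur needs a larger basis than def2-SVP. With the geometries unchanged, a better level, ωB97M-V/def2-TZVP, gives this step a barrier of 36.6 kcal/mol and a reaction energy of +20.8 kcal/mol. At ωB97M-V/def2-TZVP the median reaction energy for this step's class would be about +22 kcal/mol in place of +12.3 kcal/mol. At ωB97M-V/def2-TZVP the median reaction energy for the oxidation of a sulfide or thiophene at sulfur by a peracid would be about -52 kcal/mol in place of -41.9 kcal/mol.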